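`C=C[N:9]=[N+:6]=[N-:2].CCC/[CH:4]=[CH:8]\C`

Five atoms make up the ring in which the bonds change at the saddle point: N9, N6, N2, C4 and C8. Before any energy, a sceptic has to know what is drawn, and the step as drawn is `C=C[N:9]=[N+:6]=[N-:2].CCC/[CH:4]=[CH:8]\C>>C=C[N:9]1[N:6]=[N:2][C@@H:4](CCC)[C@H:8]1C`. As drawn, from left to right, this step is a 1,3-dipolar cycloaddition of an azide to an alkene. N9 carries the ethenyl group, C4 the propyl chain and C8 the methyl group. Two new bonds form, N9-C8 and N2-C4. C8-C4 drops to a single bond, and N9-N6 drops to a single bond.

What has to be settled before a number can mean anything? The level at which the geometry was found. The saddle point and the minima on both sides were optimised at B3LYP-D3(BJ)/def2-SVP in the gas phase, and each other level named here is a single point on those geometries. Three questions are open. How high is the barrier at the geometry's own level? What reaction energy stands beside it? And how far do these numbers differ at the other levels?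

Unless something else is named, an energy here is an electronic energy at B3LYP-D3(BJ)/def2-SVP in the gas phase and a barrier is counted from the separated molecules. The calculation gives a 13.6 kcal/mol barrier in electronic energy above the separated molecules at B3LYP-D3(BJ)/def2-SVP in the gas phase. Across the arrow stands a -31.0 kcal/mol reaction energy in electronic energy between the separate, relaxed molecules of the two sides at B3LYP-D3(BJ)/def2-SVP in the gas phase.

The next level to ask about is B3LYP/def2-SVP, with the basis set kept. What does the saddle point cost there? The answer is a 20.0 kcal/mol barrier in electronic energy above the separated molecules at B3LYP/def2-SVP//B3LYP-D3(BJ)/def2-SVP in the gas phase. The two sides of the arrow are separated by a -24.6 kcal/mol reaction energy in electronic energy between the separate, relaxed molecules of the two sides at B3LYP/def2-SVP//B3LYP-D3(BJ)/def2-SVP in the gas phase. How large is the shift? With B3LYP-D3(BJ)/def2-SVP as the reference, B3LYP/def2-SVP//B3LYP-D3(BJ)/def2-SVP gives a barrier, counted from the separated molecules, that is 6.4 kcal/mol higher, in electronic energy in the gas phase.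

That leaves B3LYP-D3(BJ)/def2-TZVP, the level with the other basis set. What barrier and what reaction energy belong to it? The barrier is a 17.3 kcal/mol barrier in electronic energy above the separated molecules at B3LYP-D3(BJ)/def2-TZVP//B3LYP-D3(BJ)/def2-SVP in the gas phase. Beside it stands a -24.7 kcal/mol reaction energy in electronic energy between the separate, relaxed molecules of the two sides at B3LYP-D3(BJ)/def2-TZVP//B3LYP-D3(BJ)/def2-SVP in the gas phase. And the shift against the geometry's own level? With B3LYP-D3(BJ)/def2-SVP as the reference, B3LYP-D3(BJ)/def2-TZVP//B3LYP-D3(BJ)/def2-SVP gives a barrier, counted from the separated molecules, that is 3.7 kcal/mol higher, in electronic energy in the gas phase.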